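How high is the barrier in this step, and what does its transition state look like?

Let us begin with the drawn structures: `CCCCC[C@@H](c1oc(cc(c1O)=O)C)[OH:7].c1cn(C)c[n+:8]1[C:4](C)=O.O=C(C(C)C)[O-:2]>>[C@@H](c1oc(cc(c1O)=O)C)(CCCCC)[O:7][C:4](C)=O.[OH:2]C(C(C)C)=O.n1(C)c[n:8]cc1`. On the left stand three species. The substrate carries a hydroxyl group, O7-H7, on the carbon that also bears the pentyl chain and the ring. The acetyl methylimidazolium has its acetyl carbon C4 bonded to the ring nitrogen N8, and that ring carries the positive charge. The isobutyrate carries the negative charge on its carboxylate group, which holds O2. On the right, O7 is bonded to C4, the former H7 sits on O2, and N8 belongs to a neutral ring that has lost C4.

The step is an acyl transfer from an acyl imidazolium ion to an alcohol, with a carboxylate taking the proton.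

The forecaster had the structures, the changing bonds, the method and the questions, but no number. The forecaster pictured the reactants in the gas phase as a tight ion pair. It reasoned that this electrostatic stabilisation would have to be partly paid back as the charges rearranged. It judged the acetyl group on the cation to be a very strong acylating agent with an excellent leaving group. The forecaster reasoned that a step neutralising the charges should be clearly downhill and that this would ease the barrier.

The forecaster reasoned that the alcohol would become a strong enough nucleophile only once its proton had largely shifted. It argued that a neutral hydroxyl oxygen could not bind the carbonyl carbon tightly. It expected developing oxonium character to make the transfer to the weak carboxylate base favourable. So the forecaster expected H7 to lie well along toward O2. It expected O7-C4 to be clearly longer than a finished single bond.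

Now to the calculation. The origin of energies and geometries is OrbMol v2, a neural network potential. The potential imitates ωB97M-V/def2-TZVPD. A small network trained on like steps at the potential's target DFT level corrected each electronic energy. Gas-phase electronic energy is meant, counted from the minimum on the reactant side; at the reactant end the molecules form one complex.

The calculation arrives at a barrier of 10.4 kcal/mol. The blind forecast of 11.0 kcal/mol for the barrier lies 0.6 kcal/mol over the calculated value. For the step as a whole it gives a -16.5 kcal/mol reaction energy, from one end of the path to the other, where the products remain together as one complex. Just one starting conformer and arrangement of the partners was followed.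

Now the geometry. The bond orders are Wiberg values, computed with GFN2-xTB. The bonds that break come next. The optimised structures show C4-N8 of length 1.45 Å in the path's first minimum and O7-H7 at 0.99 Å at the start of the path. Set beside them are C4-N8 at 1.53 Å at the saddle point and O7-H7 at 1.15 Å at the saddle. Their bonding appears as a bond order of 0.81 for C4-N8 and a bond order of 0.47 for O7-H7.

Turn now to the bonds that form. These carry a bond order of 0.39 for O7-C4 and a bond order of 0.35 for H7-O2. For the bond between the alcohol oxygen and the acetyl carbon, the computed structures have O7-C4 measuring 1.36 Å at the product end and O7-C4 at 1.85 Å at the saddle. The forecast of 1.75 Å for O7-C4 is 0.10 Å shorter than the calculated value. For the bond from the proton to the carboxylate oxygen, the calculation places H7-O2 at 0.98 Å at the product end and H7-O2 at 1.26 Å in the transition state. The guess of 1.12 Å for H7-O2 is 0.14 Å shorter than the calculated value. Electronic energies hold no zero-point energy, and a hydrogen moves in this step. At the end of this path the imidazole has left the carbon; a shallow tetrahedral adduct on the way is not ruled out at the reference level.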